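`COC(=O)C[C:8](=[CH2:3])[CH2:5][S@@:9](C)=[O:4]`

The ring to find is the ring of five reacting atoms at the saddle point, C3, C8, C5, S9 and O4, and you can pick out all five in `COC(=O)C[C:8](=[CH2:3])[CH2:5][S@@:9](C)=[O:4]>>COC(=O)C[C:8]([CH2:3][O:4][S:9]C)=[CH2:5]`. As drawn, from left to right, this step is a [2,3]-sigmatropic rearrangement of an allylic sulfoxide or selenoxide (the Mislow-Evans type).

What is the reactant? It is a methyl ester with a short carbon chain: a methylene group joins the carbonyl carbon of the ester to C8, and C8 is an alkene carbon. C8 carries a double bond to the terminal methylene carbon C3 and a single bond to a second methylene carbon, C5. C5 is bonded to the sulfur S9. S9 bears a methyl group and the oxygen O4, drawn with a double bond, and the structure marks S9 as a stereocentre.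

How are the reacting atoms linked in the reactant? They form an open chain, C3, C8, C5, S9, O4, with C3 at one end and O4 at the other. Which bonds change? One bond forms and one breaks. C3-O4 forms. C5-S9 breaks. C8-C5 rises to a double bond. C3-C8 drops to a single bond. S9-O4 drops to a single bond. The ester group with its methylene link on C8 and the methyl group on S9 have no bond that changes.

What is new in the product? C3 now bears O4, which gives a carbon-oxygen-sulfur link. C5 is now the terminal methylene carbon of the alkene. S9 now holds just O4 and its methyl group, and it is drawn with no stereocentre.

B3LYP-D3(BJ)/def2-SVP, gas phase, for energies, geometries and harmonic frequencies alike; in this class one molecule passes through the saddle point, and both barriers count from the reactant at its lowest located minimum. Zero-point energy is what a molecule's vibrations keep at absolute zero; a barrier takes in its change from starting point to saddle point. A correction of -0.6 kcal/mol leads from 15.8 kcal/mol in electronic energy to 15.2 kcal/mol with zero-point energy. 114 reactions counted for the class: a median correction of -0.7 kcal/mol, four in five between -1.0 kcal/mol and -0.5 kcal/mol. Taking 0.7 kcal/mol off the electronic barrier of each of these reactions gave the one with zero-point energy to within 0.3 kcal/mol in at least four cases in five: the margin to keep. 15.8 kcal/mol less 0.7 kcal/mol leaves 15.1 kcal/mol; computed: 15.2 kcal/mol; the gap, 0.1 kcal/mol, lies inside the margin. On the same geometries the more reliable ωB97M-V/def2-TZVP gives this step an electronic barrier of 29.9 kcal/mol.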